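`C[C:9]1(N)[C:6](=O)[O:1][CH2:4]1`

Study notes, read straight off the drawing: C9 carries a methyl group and an amino group and is bonded to the carbonyl carbon C6 and to the methylene carbon C4. The step as drawn is `C[C:9]1(N)[C:6](=O)[O:1][CH2:4]1>>C[C:9](N)=[CH2:4].O=[C:6]=[O:1]`. Sorted by what happens to the bonds, this step stands with steps that start from one molecule, from two public data sets, recomputed alike, in which likewise a carbon-carbon bond breaks, a carbon-oxygen bond breaks, a carbon-carbon single bond becomes a double bond and a carbon-oxygen single bond becomes a double bond. For the class it counts which bonds change and which of them share an atom, nothing else in the molecule; no member has more than 9 non-hydrogen atoms.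

The reactant `C[C:9]1(N)[CH2:4][O:1][C:6]1=O` is a neutral cyclic ester with a four-membered ring of three carbons and one oxygen. C6 carries the carbonyl oxygen and is joined through the ring oxygen O1 to C4, and C4 closes the ring at C9. C9 bears no hydrogen, and C4 bears two. Two bonds break: C9-C6, between the carbonyl carbon and the carbon with the methyl and amino groups, and C4-O1, between the ring oxygen and the methylene carbon. No bond forms between atoms that were unbonded in the reactant. C9-C4 rises to a double bond, and C6-O1 rises to a double bond. At the saddle point C9, C6, O1 and C4 form a ring of four atoms. One molecule gives two: the enamine `[CH2:4]=[C:9](C)N`, where the new double bond joins C9, bearing the methyl and amino groups, to C4, now a methylene end; and carbon dioxide `O=[C:6]=[O:1]`, where C6 has a double bond to each of its two oxygens.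

Counted from the minimum at the reactant end of the path: electronic energies, gas phase, geometries from B3LYP-D3(BJ)/def2-SVP throughout. The barrier of this step: 43.3 kcal/mol at B3LYP/def2-SVP; 42.7 kcal/mol at B3LYP-D3(BJ)/def2-SVP; the move, -0.6 kcal/mol. The 99 steps of its class computed alike show -0.5 kcal/mol in the median for that change, eight of ten between -0.8 kcal/mol and -0.2 kcal/mol: this step lies inside that span. Take the barrier at B3LYP/def2-SVP of a next step computed alike and add the median of its class; the barrier at B3LYP-D3(BJ)/def2-SVP should lie within 0.3 kcal/mol of that: eight of ten or more of the counted steps lay inside. Left as it stands, this step's 43.3 kcal/mol at B3LYP/def2-SVP lies 0.6 kcal/mol from its barrier at B3LYP-D3(BJ)/def2-SVP; adding the median gives 42.8 kcal/mol and leaves 0.1 kcal/mol: within the allowance. This step belongs to the 99 steps counted.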